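The question is how far the barrier and the reaction energy of the step below differ from one level of theory to another while the optimised geometries stay the same. In `C/[CH:2]=[CH:7]\CO` the double bond joins C2 and C7; C2 carries a methyl group and C7 a hydroxymethyl group. In `FC(F)(F)[C:4](=[O:3])[O:6][OH:10]` C4 carries a trifluoromethyl group, is double-bonded to O3 and single-bonded to O6, and O6 is joined to O10, which bears H10. The reaction as drawn is `C/[CH:2]=[CH:7]\CO.FC(F)(F)[C:4](=[O:3])[O:6][OH:10]>>C[C@@H:2]1[C@H:7](CO)[O:10]1.FC(F)(F)[C:4]([OH:3])=[O:6]`. Reading the two sides, C2-O10 and C7-O10 form, which closes a ring of C2, C7 and O10 in the product, and C2-C7 drops to a single bond. O10-O6 breaks and O10-H10 breaks, while H10-O3 forms. On the other molecule, C4-O3 drops to a single bond and O6-C4 rises to a double bond. As drawn, from left to right, this step is an epoxidation of an alkene by a peracid (the Prilezhaev reaction).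

The saddle point and the minima on both sides were optimised at B3LYP-D3(BJ)/def2-SVP in the gas phase, and every other level below is a single point on those geometries. How high is the barrier at the level of the geometry, and what is the reaction energy there? What does each single point give for these two quantities, and how large is the shift in the barrier? For all that comes, unless something else is named, an energy here is an electronic energy at B3LYP-D3(BJ)/def2-SVP in the gas phase, and a barrier is counted from the separated molecules.

The calculation finds a 2.7 kcal/mol barrier in electronic energy above the separated molecules at B3LYP-D3(BJ)/def2-SVP in the gas phase. For the whole step it has a -54.2 kcal/mol reaction energy in electronic energy between the separate, relaxed molecules of the two sides at B3LYP-D3(BJ)/def2-SVP in the gas phase.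

The first single point shows a 5.1 kcal/mol barrier in electronic energy above the separated molecules at B3LYP/6-31G(d)//B3LYP-D3(BJ)/def2-SVP in the gas phase. Its figure for the whole step is a -53.3 kcal/mol reaction energy in electronic energy between the separate, relaxed molecules of the two sides at B3LYP/6-31G(d)//B3LYP-D3(BJ)/def2-SVP in the gas phase. In electronic energy in the gas phase, the change from B3LYP-D3(BJ)/def2-SVP to B3LYP/6-31G(d)//B3LYP-D3(BJ)/def2-SVP raises the barrier, counted from the separated molecules, by 2.4 kcal/mol.

The remaining three levels share one functional, and their basis sets differ. Take first the one whose basis set is that of the geometry's level. Its single point shows a 12.6 kcal/mol barrier in electronic energy above the separated molecules at ωB97X-D/def2-SVP//B3LYP-D3(BJ)/def2-SVP in the gas phase. For the whole step it has a -60.0 kcal/mol reaction energy in electronic energy between the separate, relaxed molecules of the two sides at ωB97X-D/def2-SVP//B3LYP-D3(BJ)/def2-SVP in the gas phase. In electronic energy in the gas phase, the change from B3LYP-D3(BJ)/def2-SVP to ωB97X-D/def2-SVP//B3LYP-D3(BJ)/def2-SVP raises the barrier, counted from the separated molecules, by 9.9 kcal/mol.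

The second of the three keeps the same family of basis sets. Here the step has a 13.3 kcal/mol barrier in electronic energy above the separated molecules at ωB97X-D/def2-TZVP//B3LYP-D3(BJ)/def2-SVP in the gas phase. The whole step comes to a -58.3 kcal/mol reaction energy in electronic energy between the separate, relaxed molecules of the two sides at ωB97X-D/def2-TZVP//B3LYP-D3(BJ)/def2-SVP in the gas phase. In electronic energy in the gas phase, the change from B3LYP-D3(BJ)/def2-SVP to ωB97X-D/def2-TZVP//B3LYP-D3(BJ)/def2-SVP raises the barrier, counted from the separated molecules, by 10.6 kcal/mol.

The third takes its basis set from another family. This single point shows a 9.8 kcal/mol barrier in electronic energy above the separated molecules at ωB97X-D/6-311+G(d,p)//B3LYP-D3(BJ)/def2-SVP in the gas phase. The whole step comes out with a -60.4 kcal/mol reaction energy in electronic energy between the separate, relaxed molecules of the two sides at ωB97X-D/6-311+G(d,p)//B3LYP-D3(BJ)/def2-SVP in the gas phase. In electronic energy in the gas phase, the change from B3LYP-D3(BJ)/def2-SVP to ωB97X-D/6-311+G(d,p)//B3LYP-D3(BJ)/def2-SVP raises the barrier, counted from the separated molecules, by 7.2 kcal/mol.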